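`O=[S:5]1(=O)[CH2:7][CH:3]=[CH:8][C@@H:6]1c1ccc(F)cc1`

In the reactant a sulfonyl sulfur, S5, carrying two oxygens, is held in a five-membered ring between two carbons: C7, a methylene carbon, and C6, a methine carbon that bears a para-fluorophenyl group. The reaction as drawn is `O=[S:5]1(=O)[CH2:7][CH:3]=[CH:8][C@@H:6]1c1ccc(F)cc1>>O=[S:5]=O.Fc1ccc(/[CH:6]=[CH:8]/[CH:3]=[CH2:7])cc1`. As drawn, from left to right, this step is a cheletropic loss of sulfur dioxide from a 3-sulfolene to a diene. The other two ring atoms, C3 and C8, are joined by the ring's double bond, and each bears one hydrogen. C3 is bonded to C7, and C8 is bonded to C6. Each end of the alkene therefore has a sulfur-bound carbon as its neighbour. The two carbons on sulfur are substituted differently: C7 carries two hydrogens and no other group, whereas C6 carries one hydrogen and the aryl ring and is the one stereocentre of the molecule. The fluorine stands on the aryl ring, para to the carbon bonded to C6. Two bonds break, C7-S5 and C6-S5, and these are the two bonds that tie sulfur to carbon. S5 leaves with both of its oxygens as sulfur dioxide. Among the carbons, C3-C8 drops to a single bond, while C7-C3 rises to a double bond and C8-C6 rises to a double bond. The organic product is an open chain of four carbons with two double bonds. C7 is now a terminal methylene end, and C6 bears the aryl ring and one hydrogen, with the aryl ring and C3 drawn trans across C8-C6. The stereocentre at C6 is gone. The geometries come from B3LYP-D3(BJ)/def2-SVP; the barriers, electronic energies in the gas phase, count from the reactant at its lowest located minimum. This step's barrier is 14.1 kcal/mol at B3LYP/def2-SVP and 15.6 kcal/mol at B3LYP-D3(BJ)/def2-SVP: it moves by +1.5 kcal/mol. Over 477 steps of the class, computed alike, that change has a median of 0.0 kcal/mol; its middle eight tenths run from -1.0 kcal/mol to +1.1 kcal/mol: this step lies over the upper end of that span. The class's median move, 0.0 kcal/mol, is small: what counts on a next step of this class computed alike is the allowance: the barrier at B3LYP/def2-SVP with the median added came within 1.1 kcal/mol of the barrier at B3LYP-D3(BJ)/def2-SVP in eight of ten or more of these steps. For this step the sum did not come within the allowance: 14.1 kcal/mol, 1.5 kcal/mol from its barrier at B3LYP-D3(BJ)/def2-SVP. This step's barrier is better taken from ωB97M-V/def2-TZVP, which on the same geometries gives 29.3 kcal/mol.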